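In `CC(=O)[CH:2]=[N+:4]=[N-:3].C[C:9](C1CC1)=[S:1]>>CC(=O)[C@H:2]1[N:4]=[N:3][C@@:9](C)(C2CC2)[S:1]1`, the bonds to be made are C2-S1 and N3-C9, while C2-N4 and S1-C9 each drop to a single bond. The step drawn here, read from left to right, is a 1,3-dipolar cycloaddition of a diazo compound to a thiocarbonyl group.

On the left stand two molecules. The diazo compound `CC(=O)[CH:2]=[N+:4]=[N-:3]` is a chain of C2, N4 and N3, with the formal positive charge on N4 and the formal negative charge on N3. Its C2 carries one hydrogen and an acetyl group, whose carbonyl carbon is bonded directly to C2. The thiocarbonyl compound `C[C:9](C1CC1)=[S:1]` has S1 doubly bonded to C9, and C9 also carries a methyl group and a cyclopropyl ring. On the right stands one molecule, `CC(=O)[C@H:2]1[N:4]=[N:3][C@@:9](C)(C2CC2)[S:1]1`, with no formal charges. It contains a five-membered ring running C2, N4, N3, C9, S1 and back to C2, with a double bond between N4 and N3. Both C2 and C9 are drawn with a defined configuration, each with four different substituents.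

Reaction energies are differences between the separate, relaxed molecules of the two sides; all energies are electronic energies in the gas phase; both levels are run on one set of geometries, from B3LYP-D3(BJ)/def2-SVP. From M06-2X/def2-TZVP to ωB97M-V/def2-TZVP this step's reaction energy goes from -19.3 kcal/mol to -23.0 kcal/mol: a shift of -3.7 kcal/mol. In this class, with 71 steps counted, the median shift is -3.3 kcal/mol and eight of ten fall between -4.0 kcal/mol and -2.6 kcal/mol; this step, one of those counted, lies inside that span. On a further step of the class, the estimate of the reaction energy at ωB97M-V/def2-TZVP is the value at M06-2X/def2-TZVP less 3.3 kcal/mol, allowing 0.7 kcal/mol, that span's farthest reach from its median; what the margin covers is the shift's spread among the counted steps, not the error of either level. Applied to this step, the rule turns -19.3 kcal/mol into -22.6 kcal/mol (less 3.3 kcal/mol); at ωB97M-V/def2-TZVP the calculation gives -23.0 kcal/mol; 0.4 kcal/mol apart, inside the margin.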